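`CO[c:6]1o[cH:3][cH:7][cH:2]1.CCC[CH:8]=[O:1]`

Both reactions start from the same ring, `CO[c:6]1o[cH:3][cH:7][cH:2]1`, and in both the partner brings an aldehyde carbonyl, with C8 double-bonded to O1. Drawn for the propyl member, the step is `CO[c:6]1o[cH:3][cH:7][cH:2]1.CCC[CH:8]=[O:1]>>CCC[C@@H:8]1[C@:6]2(OC)O[C@@H:3]([CH:7]=[CH:2]2)[O:1]1`. Two bonds form. C6-C8 joins the ring carbon that carries the methoxy group to the carbonyl carbon, and C3-O1 joins the other carbon next to the ring oxygen to the carbonyl oxygen. Across the drawn product, C2-C7 rises to a double bond, while C6-C2, C7-C3 and C8-O1 each drop to a single bond. The ring oxygen stays in place and now bridges C6 and C3. C6 keeps its methoxy group, and C8 ends up as a ring carbon bonded to O1, to C6 and to its own group.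

One thing changes, and that is the group on C8. In `CCC[CH:8]=[O:1]` it is propyl, and in `[O:1]=[CH:8]C(F)F` it is difluoromethyl. The group sits directly on an atom that gains a bond, and that same atom is bonded to O1. A chemist swapping one aldehyde for the other has some plain questions. How high is the barrier with each group? What does the carbonyl look like at each transition state? Where does each reaction end?

For the energies, the level is ωB97M-V/def2-TZVP//B3LYP-D3(BJ)/def2-SVP in the gas phase, the energies are given in electronic energy and a barrier is counted from the separated molecules, unless something else is named. With the two aldehydes side by side, from the difluoromethyl member to the propyl member the barrier in electronic energy above the separated molecules at ωB97M-V/def2-TZVP//B3LYP-D3(BJ)/def2-SVP in the gas phase goes up by 8.8 kcal/mol, from 20.1 kcal/mol to 28.9 kcal/mol.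

Now to the transition state of each member, exo for both, with the reacting atoms in a ring of six. For what follows, the charges are IAO charges and the bond orders are of Wiberg's kind, in the IAO basis, at B3LYP-D3(BJ)/def2-SVP. Looking at the step as a whole, the transition state is central in both members. Across the two members, the two members are about the same in the mean share of their change in bond order that the two forming bonds have made, the charge on C6, the charge on C3 and the synchronicity, all at the transition state.

What, then, tells the two apart at the carbonyl? The atom to look at is C8, which carries the group and takes on the new bond C6-C8. The charge on C8 at the transition state of the propyl member, 0.11 e, is more positive than that at the transition state of the difluoromethyl member, 0.06 e. The other end of the carbonyl is O1, the atom that takes on C3-O1, and there the calculation has a charge of -0.48 e on O1 at the transition state of the propyl member beside a charge of -0.46 e on O1 at the transition state of the difluoromethyl member.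

Where does each step end, once both new bonds stand in the bridged product? The reaction energy in electronic energy between the separate, relaxed molecules of the two sides at ωB97M-V/def2-TZVP//B3LYP-D3(BJ)/def2-SVP in the gas phase for the difluoromethyl member, -6.7 kcal/mol, is lower than that for the propyl member, -1.3 kcal/mol.

As a closing comparison of the two members, the barrier in electronic energy above the separated molecules at B3LYP-D3(BJ)/def2-SVP in the gas phase for the propyl member, 27.0 kcal/mol, is higher than that for the difluoromethyl member, 17.0 kcal/mol.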